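In `O=[C:5]1[CH2:7][C@:3](c2ccccc2)(C2CCC2)[O:9]1>>O=[C:5]=[CH2:7].c1ccc([C:3](C2CCC2)=[O:9])cc1`, a phenyl group and a cyclobutyl group sit on C3, the ring carbon that also carries O9 and C7, while the neighbouring C7 is a methylene carbon with two hydrogens, bonded otherwise to C3 and C5. As drawn, from left to right, this step is a [2+2] cycloreversion of a beta-lactone to a ketene and a carbonyl compound. The reactant, `O=[C:5]1[CH2:7][C@:3](c2ccccc2)(C2CCC2)[O:9]1`, holds two four-membered rings, the lactone ring and the cyclobutyl ring, linked by one bond between them, and the phenyl ring stands beside them as a substituent. The lactone ring is made up of C3, O9, C5 and C7. C5 is the carbonyl carbon of the lactone: it bears a doubly bonded exocyclic oxygen, which carries no label, and it is singly bonded to the ring oxygen O9 and to C7. O9 is the ester oxygen, linking C5 to C3. C3 bears four groups other than hydrogen and is drawn as a stereocentre with a defined configuration. Two ring bonds break, C7-C3 and O9-C5, and these two lie opposite each other in the ring. The other two ring bonds, C7-C5 and C3-O9, remain, and each rises to a double bond. On the right stand two molecules. In the ketene `[CH2:7]=[C:5]=O`, C5 now bears its oxygen and a double bond to C7, and C7 is a methylene end. In the ketone `[O:9]=[C:3](c1ccccc1)C1CCC1`, O9 is the carbonyl oxygen on C3, which keeps the phenyl and cyclobutyl groups and is a stereocentre no longer. No bond to hydrogen changes.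

Counted from the reactant at its lowest located minimum: electronic energies, gas phase, geometries from B3LYP-D3(BJ)/def2-SVP throughout. At M06-2X/def2-TZVP this step's barrier is 52.1 kcal/mol, at ωB97M-V/def2-TZVP 53.9 kcal/mol: a move by +1.8 kcal/mol. For that change the class's median is +0.7 kcal/mol over 161 steps computed alike; eight of ten lie between +0.1 kcal/mol and +1.6 kcal/mol; this step lies over the upper end of that span. What to allow for on a next step of this class computed alike: 0.9 kcal/mol around the barrier at M06-2X/def2-TZVP with the class's median added, as in eight of ten or more of these steps. For this step the sum is 52.8 kcal/mol and the barrier at ωB97M-V/def2-TZVP 53.9 kcal/mol: 1.1 kcal/mol apart, outside the allowance.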